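Faced with `c1cc(ccc1S(=O)(N1C(=S)N(C(=O)CC1)CCCC)=O)-n1[c:7](C)[cH:4][c:6](C(O)=O)n1.[C:1](F)(F)F>>F[C:1]([C@@H:4]1[C:6](C(=O)O)=NN(c2ccc(cc2)S(=O)(N2C(=S)N(CCCC)C(CC2)=O)=O)[C:7]1C)(F)F`, the forecaster thought the trifluoromethyl radical would be strongly electrophilic and would form a strong bond to carbon. The change drawn is an attack of a small carbon radical at a ring carbon of a five-membered aromatic ring. What can be read off the drawing? In the reactant C4 carries a hydrogen and stands in the five-membered ring between C6, which bears the carboxylic acid group, and C7, which bears the methyl group. In the product C4 carries that hydrogen and the trifluoromethyl group, C4-C1 is the new bond, and the unpaired electron is drawn on C7.

What would make this addition easy, and what would make it hard? The forecaster reasoned that C4 would be the most nucleophilic carbon of the ring, which would suit an electrophilic radical. It reasoned that the radical on C7 would gain from the lone pair of the ring nitrogen and from the methyl group. Other things should pull the opposite way. The forecaster argued that the carboxylic acid group should draw electron density from C4. The sulfonyl-bearing aryl group should make the nitrogen lone pair less available. Giving up the aromatic ring should also cost energy. The forecaster concluded that this step would be clearly exothermic and that its barrier would be positive. Polar attraction and dispersion between the partners might keep that barrier low. The forecaster inferred that the transition state should be early and that the forming C4-C1 bond should remain long.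

All of this needs testing, and the terms must be plain before any energy appears: values are gas-phase electronic energy, measured from the separated molecules. The origin of structures and energies is a neural network potential, OrbMol v2.

How high, then, is the barrier? The computation returns a barrier that comes to 3.4 kcal/mol. The blind forecast of 4.5 kcal/mol for the barrier was 1.1 kcal/mol too high. And what does the step release? Next comes a reaction energy that comes to -17.3 kcal/mol between the separated, relaxed molecules of the two sides. The path began from one initial conformer.

What happens to the ring bonds beside C4? For C4-C7 the optimised structures have C4-C7 at 1.37 Å at the reactant end of the path, a C4-C7 distance of 1.41 Å at the saddle and a C4-C7 distance of 1.50 Å at the product end of the path. For C6-C4 the same three pictures give C6-C4 at 1.41 Å at the path's start, a C6-C4 distance of 1.44 Å at the saddle and a C6-C4 distance of 1.51 Å at the path's end.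

That leaves the new bond itself. The computed structures give C4-C1 measuring 1.54 Å at the product end and a C4-C1 distance of 2.12 Å at the saddle point. The forecast of 2.30 Å for C4-C1 was 0.18 Å too long. The potential was trained to match ωB97M-V in def2-TZVPD. To agree with DFT on steps of this kind, the energy of the separated reactants was raised by four tenths of a kcal/mol.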